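Let us start with what the forecaster has on the board and what it lacks. It has the two structures, `O=C1CC=CN1` going to `[O-]C1=CCC=[NH+]1`, the list of bonds that change, and the level and medium of the calculation. It has no energy, no distance, no frequency. With atom labels the step reads `O=[C:5]1[NH:8][CH:7]=[CH:3][CH2:2]1>>[O-][C:5]1=[CH:2][CH2:3][CH:7]=[NH+:8]1`.

We can read the drawing ourselves. The ring has five atoms. C5 carries the oxygen and sits between N8 and C2. C2 carries H2 and is joined to C3, which is doubly bonded to C7, and C7 goes back to N8. In the step C2-H2 breaks and C3-H2 forms. C2 and C3 are neighbours, so the hydrogen moves from one carbon to the next, and the reacting atoms H2, C2 and C3 make a ring of three. The drawn product has a negative oxygen and a positive nitrogen. C5-C2 rises to a double bond, and C3-C7 drops to a single bond, as does the bond from C5 to the oxygen. C7-N8 rises to a double bond.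

Now the forecaster's line of thought. The forecaster reasoned that a hydrogen shifting between adjacent carbons in a closed-shell molecule would be intrinsically costly, since the hydrogen would have to bridge the two carbons while bonded to neither completely. It reasoned that the carbonyl group and the ring nitrogen should spread the separated charges and take something off that cost, and it still expected a very high barrier. The forecaster thought that a charge-separated product should lie well above the neutral lactam. From that it expected a transition state on the product side. The forecaster pictured the old bond to C2 stretched beyond the new one, and it expected the new bond to C3 to be close to its final length.

We turn to the saddle point itself. The hydrogen starts with a C2-H2 distance of 1.10 Å at the reactant end of the path, and it ends with a C3-H2 distance of 1.11 Å at the product end of the path. In between, the calculation gives C3-H2 at 1.20 Å and C2-H2 at 1.49 Å at the transition state. The stationary point has a single imaginary frequency of 1170i cm-1, and of the stretching of the two forming and breaking bonds in the imaginary mode, C2-H2 makes up 85%.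

Distances are one way to ask how far the hydrogen has travelled; bond orders are another. For those we need a convention: bond orders are Wiberg bond orders in the IAO basis and charges are IAO charges, at B3LYP-D3(BJ)/def2-SVP. The calculation gives C2-H2 with a bond order of 0.28 at the transition state and C3-H2 with a bond order of 0.59. Counted as progress, on average the two forming and breaking bonds stand at 68% of their change in bond order. On the two bonds against each other, at the transition state, C2-H2 and C3-H2 are about equally far along. Around the ring we find C5-C2 with a bond order of 1.22 at the transition state, C3-C7 with a bond order of 1.32 and C7-N8 with a bond order of 1.33. As for the course of the path, the path has a single stage.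

What does the hydrogen carry while it bridges? The calculation puts a charge of 0.16 e on H2 at the reactant end of the path and a charge of 0.28 e on H2 at the transition state.

Now we can ask about height. The convention comes once: the level is ωB97M-V/def2-TZVP//B3LYP-D3(BJ)/def2-SVP in the gas phase and the energies are given in electronic energy, unless something else is named; a barrier is counted from the minimum at the reactant end of the path. For the step as a whole the calculation gives a reaction energy of 35.4 kcal/mol in electronic energy between the minima at the two ends of the path at ωB97M-V/def2-TZVP//B3LYP-D3(BJ)/def2-SVP in the gas phase. For the climb to the saddle point it gives a barrier of 54.0 kcal/mol in electronic energy above the minimum at the reactant end of the path at ωB97M-V/def2-TZVP//B3LYP-D3(BJ)/def2-SVP in the gas phase.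

That leaves the guesses, which we take one at a time. On the place of the saddle point along the path: the blind forecast that the transition state would be late holds: the transition state is late. On the new bond: the blind forecast of 1.28 Å for C3-H2 at the transition state came out 0.08 Å too long, which counts as a hit. On the old bond: the forecast of 1.42 Å for C2-H2 came out 0.07 Å too short, which counts as a hit. And on the height: the blind forecast of 72.0 kcal/mol for the barrier in electronic energy above the minimum at the reactant end of the path at ωB97M-V/def2-TZVP//B3LYP-D3(BJ)/def2-SVP in the gas phase came out 18.0 kcal/mol too high.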